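You begin with the groups on the reacting atoms, and you read them off this drawing: `c1coc([C:2]([CH:6]=[CH2:3])=[O:9])c1.C1[CH:1]=[CH:8]1>>c1coc([C:2]2=[CH:6][CH2:3][C@H:1]3C[C@H:8]3[O:9]2)c1`. The step drawn here, read from left to right, is a hetero-Diels-Alder reaction of a heterodiene with an alkene.

What is the heterodiene? It is the enone `[CH2:3]=[CH:6][C:2](=[O:9])c1ccco1`. O9 is double-bonded to C2, C2 is singly bonded to C6, and C6 is double-bonded to C3. C2 also bears a furan ring, attached through the ring carbon next to the furan oxygen. C6 carries one hydrogen, and C3 is a methylene end with two.

And the alkene? It is cyclopropene, `[CH:8]1=[CH:1]C1`. C1 and C8 are the two doubly bonded carbons of a three-membered ring, and a methylene carbon closes that ring. Each of C1 and C8 carries one hydrogen, and neither carries a substituent.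

Which bonds change? Two bonds form. C3-C1 forms between the methylene end of the heterodiene and one alkene carbon, and O9-C8 forms between the oxygen and the other alkene carbon. Within the heterodiene, C2-O9 drops to a single bond, C3-C6 drops to a single bond, and C6-C2 rises to a double bond. Within the alkene, C1-C8 drops to a single bond.

What is new in the product, `[CH:6]1=[C:2](c2ccco2)[O:9][C@@H:8]2C[C@@H:1]2[CH2:3]1`? You now have a six-membered ring containing O9, fused to the intact three-membered ring at C1 and C8. The furan ring remains on C2, and C1 and C8 each keep one hydrogen.

What shape does the calculation give the saddle point? There the reacting atoms form a ring of six atoms, and the arrangement is endo.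

Gas phase, electronic energies, barriers from the separated molecules; the geometries come from B3LYP-D3(BJ)/def2-SVP. Between B3LYP-D3(BJ)/def2-SVP and B3LYP-D3(BJ)/def2-TZVP this step's barrier moves by +3.0 kcal/mol: from 5.4 kcal/mol to 8.4 kcal/mol. Among the 153 steps of its class computed alike the median move is +3.8 kcal/mol; between +3.0 kcal/mol and +4.5 kcal/mol lie eight of ten: this step lies at the lower edge of that span. For a next step of this class computed alike: add the class's median to the barrier at B3LYP-D3(BJ)/def2-SVP and allow for 0.8 kcal/mol: in eight of ten or more of these steps the sum lay that near the barrier at B3LYP-D3(BJ)/def2-TZVP. This step's own sum, 9.2 kcal/mol, misses its barrier at B3LYP-D3(BJ)/def2-TZVP by 0.8 kcal/mol: within the allowance; taken as it is, the barrier at B3LYP-D3(BJ)/def2-SVP misses that at B3LYP-D3(BJ)/def2-TZVP by 3.0 kcal/mol; this step is one of the 153 steps counted.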